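`CC[n:4]1[n:8][c:5](-c2ccc(C(=O)OC)cc2)[o:3][c:9]1=O`

The bonds that have to be made and broken lie between the labelled atoms C5 and O3 and between N4 and C9 in the reaction `CC[n:4]1[n:8][c:5](-c2ccc(C(=O)OC)cc2)[o:3][c:9]1=O>>CC[N-:4][N+:8]#[C:5]c1ccc(C(=O)OC)cc1.O=[C:9]=[O:3]`. As drawn, from left to right, this step is a loss of carbon dioxide from a 1,3,4-oxadiazol-2(3H)-one to a nitrile imine. Both of these bonds break, and no bond forms between atoms that stand apart in the reactant. The reactant `CC[n:4]1[n:8][c:5](-c2ccc(C(=O)OC)cc2)[o:3][c:9]1=O` contains a five-membered ring of N4, N8, C5, O3 and C9. Around this ring N4 is joined to N8 by a single bond, N8 to C5 by a double bond, C5 to O3 and O3 to C9 by single bonds, and C9 back to N4 by a single bond. C9 also bears a carbonyl oxygen outside the ring. N4 carries an ethyl group, and C5 carries a benzene ring with a methyl ester group at its para position. The two breaking bonds divide the ring into two fragments. One fragment is `O=[C:9]=[O:3]`, made up of C9, O3 and the carbonyl oxygen, and in it C9-O3 rises to a double bond. The other fragment is the open chain `CC[N-:4][N+:8]#[C:5]c1ccc(C(=O)OC)cc1`, in which N4 bears a formal negative charge, N8 bears a formal positive charge, and C5-N8 is drawn as a triple bond. One level serves throughout, B3LYP-D3(BJ)/def2-SVP, and the energies are electronic; each barrier stands above the reactant at its lowest located minimum; the geometries are those optimised in the gas phase, and a solvent model enters by single-point energies on them. This step's barrier stands at 55.0 kcal/mol in the gas phase and at 53.2 kcal/mol in a conductor-like polarizable continuum model of toluene, a shift of -1.8 kcal/mol with the change of medium. Taking the 111 counted steps of the class together, eight of ten shifts lie from -2.8 kcal/mol to -1.4 kcal/mol, around a median of -2.1 kcal/mol; this step is one of the counted; it lies within that span. If a further step of this class is in question, take 2.1 kcal/mol off the value in the gas phase, and the result estimates that step's barrier in the conductor-like model of toluene, the margin being 0.7 kcal/mol, the farthest that the span runs from its median; the margin speaks of the shift alone and leaves open whether the continuum model is right. Worked through for this step, 55.0 kcal/mol less 2.1 kcal/mol equals 52.9 kcal/mol; the calculation in the conductor-like model of toluene gives 53.2 kcal/mol; the two lie 0.3 kcal/mol apart, inside the margin; had nothing been taken off, 1.8 kcal/mol would lie between the two.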